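What is the barrier of this ring-opening step of a substituted cyclopropane with an imine at two levels of theory, where does the step stand in its class, and what is to be allowed for on a next step of that class?

In `C[CH:8]1C[C:3]1(NO)[OH:5]` the ring carbon C3 bears two groups beyond its ring bonds: a hydroxyl group, O5 with H5, and a hydroxyamino group, attached through its nitrogen. Next to it in the three-membered ring stands C8, with a methyl group and one hydrogen, and the third ring member is an unlabelled methylene carbon bonded to both. The partner `[NH:4]=[CH2:9]` is methanimine: C9 is a methylene end, double-bonded to N4, and N4 bears one hydrogen. The step as drawn is `C[CH:8]1C[C:3]1(NO)[OH:5].[NH:4]=[CH2:9]>>C[CH:8](C[C:3](NO)=[O:5])[CH2:9][NH2:4]`. Steps of two public data sets, computed anew, with the same pattern of forming, breaking and order-changing bonds between the same elements make up its class.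

Two bonds form and two break in this one step. C8-C3 breaks, so the three-membered ring opens between the carbon with the methyl group and the carbon with the oxygen. O5-H5 breaks as well, and H5 is taken up by N4: N4-H5 forms. C8-C9 forms, joining the imine carbon to the ring carbon that bears the methyl group. C3-O5 rises to a double bond, and C9-N4 drops to a single bond. At the saddle point the reacting atoms C8, C3, O5, H5, N4 and C9 form a ring of six atoms. The methyl group, the hydroxyamino group and the ring methylene carbon take part in none of these changes. The product is an open chain: C3 is now a carbonyl carbon that bears the hydroxyamino group, and C8 bears a new aminomethyl branch, made of C9 and N4, whose nitrogen has two hydrogens.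

On geometries from B3LYP-D3(BJ)/def2-SVP throughout: electronic energies in the gas phase, with barriers from the separated molecules. From B3LYP/def2-SVP to B3LYP-D3(BJ)/def2-SVP this step's barrier goes from 21.5 kcal/mol to 15.1 kcal/mol: by -6.4 kcal/mol. For that change the class's median is -6.7 kcal/mol over 130 steps computed alike; eight of ten lie between -8.1 kcal/mol and -5.5 kcal/mol; this step lies inside that span. For a next step of this class computed alike: add the class's median to the barrier at B3LYP/def2-SVP and allow for 1.4 kcal/mol: in eight of ten or more of these steps the sum lay that near the barrier at B3LYP-D3(BJ)/def2-SVP. For this step the sum is 14.8 kcal/mol and the barrier at B3LYP-D3(BJ)/def2-SVP 15.1 kcal/mol: 0.3 kcal/mol apart, within the allowance; without the median added the miss is 6.4 kcal/mol; this step is itself among the 130 steps counted.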